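Question: how far along its path does the saddle point of this step lie, how does that go with the reaction energy, and does the step go with its class?

Read from the drawn reaction, `O=C(C(F)(F)F)[C:9]1=[CH:3][CH2:11][CH2:4][CH:12]=[CH:7]1.N#C/[CH:13]=[CH:10]/C#N>>O=C(C(F)(F)F)[c:9]1[cH:3][cH:11][cH:4][cH:12][cH:7]1.N#C[CH2:13][CH2:10]C#N`, the groups at the reacting atoms stand as follows. The left-hand reactant is a six-membered carbon ring with two double bonds, C9-C3 and C12-C7, and C7 and C9 are neighbours in that ring. C9 carries a trifluoroacetyl group, a ketone carbonyl whose carbon also holds a trifluoromethyl group. C3, C7 and C12 each carry one hydrogen. The two saturated ring carbons, C11 and C4, are neighbours, and each carries two hydrogens. C11 stands next to C3, and C4 stands next to C12. C3 alone separates C9 from C11, while C7 and C12 both stand between C9 and C4, which leaves the ring unsymmetrical. The right-hand reactant is an alkene whose two carbons, C13 and C10, each carry one hydrogen and one cyano group, with the two cyano groups drawn trans across C13-C10.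

The step drawn here, read from left to right, is a transfer of two hydrogens from a dihydroarene to an alkene, drawn as one step.

Two bonds break and two bonds form. H11 leaves C11, so H11-C11 breaks, and H4 leaves C4, so C4-H4 breaks. H11 arrives at C13, where H11-C13 forms, and H4 arrives at C10, where H4-C10 forms. C13-C10 drops to a single bond. Each of these two carbons now carries two hydrogens and keeps its cyano group, which gives a saturated dinitrile. In the ring, each of C11 and C4 keeps one hydrogen. C11-C4, C11-C3 and C4-C12 each gain double-bond character. C9-C3 and C12-C7, drawn as double bonds on the left, are ring bonds of a benzene ring on the right. The trifluoroacetyl group stays on C9 throughout, with its carbonyl and its trifluoromethyl group as drawn on the left.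

How far a bond has come means the share that it has made of its change in Wiberg bond order between the path's two ends; energies are electronic, at B3LYP-D3(BJ)/def2-SVP, in the gas phase, counted from the complex of the two partners.

This step's barrier is 30.0 kcal/mol and its reaction energy -37.1 kcal/mol.

The saddle point in numbers: H11-C13 1.44 Å (bond order 0.39), H4-C10 1.53 Å (bond order 0.31), H11-C11 1.32 Å (bond order 0.51) and C4-H4 1.26 Å (bond order 0.59).

The 33 steps of its class, computed alike, have a median of 40% for how far the four forming and breaking bonds have come at the saddle point, and eight of ten lie between 39% and 41%; here it is 40% on the mean: this step lies at that median.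

Halved at the median of their reaction energies, -39.0 kcal/mol, these steps show a median of 40% at the saddle points of the more downhill half and of 41% in the other half: within a point of each other: in this class the two halves do not part; this step is of the less downhill half.

Three classes, computed alike and ordered by their median reaction energies, each with that median and, behind it, the median of how far the bonds have come at its saddle points: this step's class, 33 steps: -39.0 kcal/mol, 40%; a propargyl Claisen-type [3,3]-sigmatropic rearrangement to an allene, 190 steps: -24.2 kcal/mol, 38%; a [1,7]-sigmatropic hydrogen shift, 344 steps: -0.8 kcal/mol, 50%.

A next step of this step's class has one point to allow for around the class's median: eight of ten or more of its steps keep within that. This step's barrier is better taken from ωB97M-V/def2-TZVP, which on the same geometries gives 38.0 kcal/mol.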